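`CC[C:7]([CH2:1][O:2][CH:3]=[CH2:4])=[CH2:5]`

Two bonds carry this step: C4-C5 forms and O2-C1 breaks. In the starting ether `CC[C:7]([CH2:1][O:2][CH:3]=[CH2:4])=[CH2:5]` the atoms C1, O2, C3, C4, C5 and C7 lie in one chain, with O2 between C1 and C3 and with C7 between C1 and C5. In `CC[C:7](=[CH2:1])[CH2:5][CH2:4][CH:3]=[O:2]` the chain is joined at its other end.

What happens to the bonds in between? C3-O2 rises to a double bond and C1-C7 rises to a double bond. C4-C3 drops to a single bond and C7-C5 drops to a single bond. The aldehyde oxygen of the product is the ether oxygen of the reactant.

What shape does the saddle point take? The reacting atoms form a ring of six atoms, a chair.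

How high is the saddle point, and what does that question mean? A convention has to be fixed here: what follows is electronic energy at ωB97M-V/def2-TZVP on geometries from B3LYP-D3(BJ)/def2-SVP in the gas phase wherever nothing else is named, with each barrier counted from the reactant at its lowest located minimum. On that footing the computed result is a barrier of 34.1 kcal/mol in electronic energy above the reactant at its lowest located minimum at ωB97M-V/def2-TZVP//B3LYP-D3(BJ)/def2-SVP in the gas phase.

What does the vibration of the nuclei add? Zero-point energy is the vibrational energy that a molecule keeps even in its lowest vibrational state. With it included, the same saddle point stands at a barrier of 32.5 kcal/mol in electronic energy with zero-point energy above the reactant at its lowest located minimum at ωB97M-V/def2-TZVP//B3LYP-D3(BJ)/def2-SVP in the gas phase.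

What does the thermal correction give? The next kind of energy yields a barrier of 32.2 kcal/mol in enthalpy above the reactant at its lowest located minimum at ωB97M-V/def2-TZVP//B3LYP-D3(BJ)/def2-SVP in the gas phase.

And the free energy? Here the calculation finds a barrier of 33.2 kcal/mol in free energy (harmonic, 1 atm) above the reactant at its lowest located minimum at ωB97M-V/def2-TZVP//B3LYP-D3(BJ)/def2-SVP in the gas phase. At the geometry's own level, going from electronic energy to free energy (harmonic, 1 atm) at B3LYP-D3(BJ)/def2-SVP in the gas phase moves the barrier, counted from the reactant at its lowest located minimum, by 0.8 kcal/mol, which counts as about the same.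

Does the standard state matter for a step with one reactant and one product? Referred to the other standard state, the result is a barrier of 33.2 kcal/mol in free energy (harmonic, 1 M) above the reactant at its lowest located minimum at ωB97M-V/def2-TZVP//B3LYP-D3(BJ)/def2-SVP in the gas phase.

What do other levels make of the same geometries? In the comparison, keeping the structures of the saddle point and of the minima on both sides as B3LYP-D3(BJ)/def2-SVP gave them, the barrier in electronic energy above the reactant at its lowest located minimum in the gas phase is 29.2 kcal/mol at B3LYP-D3(BJ)/def2-SVP, 26.9 kcal/mol at B3LYP-D3(BJ)/6-31G(d), 27.5 kcal/mol at B3LYP-D3(BJ)/def2-TZVP, 34.1 kcal/mol at M06-2X/6-311+G(d,p) and 34.1 kcal/mol at ωB97M-V/def2-TZVP. As for the shifts, set against B3LYP-D3(BJ)/def2-SVP, B3LYP-D3(BJ)/6-31G(d)//B3LYP-D3(BJ)/def2-SVP lowers the barrier, counted from the reactant at its lowest located minimum, by 2.3 kcal/mol, both in electronic energy in the gas phase. Likewise, set against B3LYP-D3(BJ)/def2-SVP, B3LYP-D3(BJ)/def2-TZVP//B3LYP-D3(BJ)/def2-SVP lowers the barrier, counted from the reactant at its lowest located minimum, by 1.7 kcal/mol, both in electronic energy in the gas phase. By contrast, set against B3LYP-D3(BJ)/def2-SVP, M06-2X/6-311+G(d,p)//B3LYP-D3(BJ)/def2-SVP raises the barrier, counted from the reactant at its lowest located minimum, by 4.9 kcal/mol, both in electronic energy in the gas phase.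

What remains is the treatment of the low modes in the free energy, which leads to a barrier of 33.1 kcal/mol in free energy (low modes after Grimme, 1 atm) above the reactant at its lowest located minimum at ωB97M-V/def2-TZVP//B3LYP-D3(BJ)/def2-SVP in the gas phase.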